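The question is which bonds of the ring change in the reaction `C[C:8]1(C#N)[CH2:7][CH2:3][CH2:5]1>>C[C:8](C#N)=[CH2:5].[CH2:3]=[CH2:7]`, and how high the barrier is.

C8 carries a methyl group and a cyano group, and inside the ring it is bonded to the methylene carbons C7 and C5. C3, the third methylene carbon, is bonded to C7 and C5 and has no bond to C8. None of the three methylene carbons carries a substituent. The ring holds four carbon atoms, and every ring bond is drawn single. C8-C7 joins the substituted carbon to a methylene, while C3-C5 joins two methylene carbons.

On the product side the ring has become two molecules. The alkene `[CH2:5]=[C:8](C)C#N` holds C8 and C5, with the methyl and cyano groups on C8, and `[CH2:3]=[CH2:7]` holds C3 and C7. Two bonds break, C8-C7 and C3-C5. C8-C5 rises to a double bond, and C7-C3 rises to a double bond. The methyl and cyano groups stand outside the list of bonds that change.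

From these structures the forecaster reasoned that a synchronous cleavage of both ring bonds would be forbidden by symmetry. It expected one bond to stretch first, and the second should follow once the first was nearly gone. The forecaster judged that C8-C7 would be the bond to go first. Breaking it would put radical character on C8, where the cyano group should delocalize the unpaired electron and the methyl group should add stabilization. Breaking C3-C5 first would leave two unstabilized primary radicals. C3-C5 was expected to cleave in a distinct phase behind the saddle point. The path would then run in two stages through one transition state. The forecaster expected a central transition state. For the barrier, the forecaster reasoned from the fragmentation of plain cyclobutane and expected the groups on C8 to bring the barrier down. That reduction should come from stabilization of the developing radical at C8.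

The reaction can now be followed from the reactant end of the path towards the product end, and two conventions come in here. Barriers are counted from the minimum at the reactant end of the path; unless something else is named they are given in electronic energy, in the gas phase, at B3LYP-D3(BJ)/def2-SVP. The bond orders are of Wiberg's kind, in the IAO basis and the charges are IAO charges.

The two ring bonds that break are what to look at in the molecule near the start of the stretch. 5% into the stretch of the path in which the bonds change, the electronic energy at B3LYP-D3(BJ)/def2-SVP in the gas phase stands at 34.7 kcal/mol above the minimum at the reactant end of the path; C8-C7 is 1.84 Å long (bond order 0.86), C3-C5 is 1.63 Å long (0.98).

Next in view is the top of the climb. Where does the transition state lie? The transition state comes at 62% of the stretch of the path in which the bonds change. The blind forecast that the transition state would be central does not hold: judged by how far the bond changes have come, the transition state is late.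

The climb to the saddle point comes out as a barrier of 87.5 kcal/mol in electronic energy above the minimum at the reactant end of the path at B3LYP-D3(BJ)/def2-SVP in the gas phase. A recount on that geometry yields a barrier of 91.8 kcal/mol in electronic energy above the minimum at the reactant end of the path at ωB97M-V/def2-TZVP//B3LYP-D3(BJ)/def2-SVP in the gas phase. On the height of the climb, the blind forecast of 55.0 kcal/mol for the barrier in electronic energy above the minimum at the reactant end of the path at B3LYP-D3(BJ)/def2-SVP in the gas phase was 32.5 kcal/mol too low.

Do the two ring bonds change together or one after the other? C8-C7 reaches half of its change at 49% of the stretch of the path in which the bonds change. C3-C5 reaches half of its change at 60% of that stretch. The blind forecast that C8-C7 would change before C3-C5 along the path has the numbers leaning in its favor: they put C8-C7 ahead, though not by enough on every measure for a firm call.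

The shape of the path is the next matter to settle. The forecast that the path would run in two stages does not hold: the path runs in one stage.

Beyond the saddle point, the same two ring bonds are again the place to look, now at the far side of the stretch. 96% into the stretch of the path in which the bonds change, the electronic energy at B3LYP-D3(BJ)/def2-SVP in the gas phase stands at 70.9 kcal/mol above the minimum at the reactant end of the path; C8-C7 is 2.32 Å long (bond order 0.03), C3-C5 is 2.20 Å long (0.09).

The point at 96% of that stretch is not the path's end: its energy stands 50.2 kcal/mol above the minimum at the product end of the path. The reaction as a whole carries a 20.7 kcal/mol reaction energy in electronic energy between the minima at the two ends of the path at B3LYP-D3(BJ)/def2-SVP in the gas phase.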